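Look first at what sits on the reacting atoms. In the diene `N#C[C:1]1=[CH:5][CH:7]=[CH:6]C1` the cyano group stands on C1, while C6 carries only a hydrogen and lies next to the ring methylene. In the aldehyde `[O:4]=[CH:3]C(F)(F)F` the trifluoromethyl group stands on C3, which is doubly bonded to O4. What has to happen? C6-C3 forms and C1-O4 forms, and you arrive at the bicyclic ether `N#C[C@]12C=C[C@H](C1)[C@H](C(F)(F)F)O2`. The reacting atoms make a ring of six atoms at the exo transition state.

Before any number, how high would you put the climb? The forecaster reasoned that the cyano group would make the diene a poorer nucleophile. It thought that the trifluoromethyl group should make the carbonyl carbon strongly electrophilic, but that the oxygen would be left poorly nucleophilic. The forecaster judged that neither way of pairing the partners would be well served. It reasoned that the cyclic diene would pay no conformational price. For the reaction energy the forecaster argued that a strong carbonyl pi bond would be given up, and that the new carbon-oxygen bond at the bridgehead should be somewhat weak.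

Now you need a convention: the level is ωB97M-V/def2-TZVP//B3LYP-D3(BJ)/def2-SVP in the gas phase and the energies are given in electronic energy, unless something else is named; a barrier is counted from the separated molecules. For this saddle point the calculation gives a 17.6 kcal/mol barrier in electronic energy above the separated molecules at ωB97M-V/def2-TZVP//B3LYP-D3(BJ)/def2-SVP in the gas phase. On the height of the climb, the blind forecast of 21.0 kcal/mol for the barrier in electronic energy above the separated molecules at ωB97M-V/def2-TZVP//B3LYP-D3(BJ)/def2-SVP in the gas phase was 3.4 kcal/mol too high. Across the whole step you find a -14.0 kcal/mol reaction energy in electronic energy between the separate, relaxed molecules of the two sides at ωB97M-V/def2-TZVP//B3LYP-D3(BJ)/def2-SVP in the gas phase. The blind forecast of -16.0 kcal/mol for the reaction energy in electronic energy between the separate, relaxed molecules of the two sides at ωB97M-V/def2-TZVP//B3LYP-D3(BJ)/def2-SVP in the gas phase was 2.0 kcal/mol too low, which counts as a hit.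

From where else can you count? The two partners form a complex, and from it the same saddle point stands at a 21.9 kcal/mol barrier in electronic energy above the complex of the two partners at ωB97M-V/def2-TZVP//B3LYP-D3(BJ)/def2-SVP in the gas phase.

What do other levels make of the same geometries? Side by side, the barrier in electronic energy above the separated molecules in the gas phase, always with the saddle point and the minima on both sides as optimised at B3LYP-D3(BJ)/def2-SVP, comes to 13.0 kcal/mol at B3LYP-D3(BJ)/def2-SVP, 16.7 kcal/mol at M06-2X/6-311+G(d,p), 18.7 kcal/mol at M06-2X/def2-TZVP, 20.4 kcal/mol at ωB97X-D/def2-TZVP and 17.6 kcal/mol at ωB97M-V/def2-TZVP. Taking the shifts one at a time, set against B3LYP-D3(BJ)/def2-SVP, M06-2X/6-311+G(d,p)//B3LYP-D3(BJ)/def2-SVP raises the barrier, counted from the separated molecules, by 3.7 kcal/mol, both in electronic energy in the gas phase. Next, set against B3LYP-D3(BJ)/def2-SVP, M06-2X/def2-TZVP//B3LYP-D3(BJ)/def2-SVP raises the barrier, counted from the separated molecules, by 5.7 kcal/mol, both in electronic energy in the gas phase. Finally, set against B3LYP-D3(BJ)/def2-SVP, ωB97X-D/def2-TZVP//B3LYP-D3(BJ)/def2-SVP raises the barrier, counted from the separated molecules, by 7.4 kcal/mol, both in electronic energy in the gas phase.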